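`Cl[C:1]([CH:6]=[CH2:4])=[CH2:7].C1CC1[CH:5]=[O:2]`

Start with the bonds, and keep your eye on the labels. Two bonds have to be made: C4-C5 forms and C7-O2 forms. No bond is cut outright. Look at the two molecules you begin with, the diene `Cl[C:1]([CH:6]=[CH2:4])=[CH2:7]` and the aldehyde `C1CC1[CH:5]=[O:2]`. C4 and C7 are the two methylene ends of the diene, C1 carries the chlorine, and C5 carries the cyclopropyl group. What happens to the double bonds? C4-C6 drops to a single bond, C1-C7 drops to a single bond, and C5-O2 drops to a single bond. Between them, C6-C1 rises to a double bond. The result is `Cl[C:1]1=[CH:6][CH2:4][C@@H:5](C2CC2)[O:2][CH2:7]1`, a ring with one oxygen in it and the cyclopropyl group still attached to C5.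

What does the saddle point look like? In the optimised structure the reacting atoms form a ring of six atoms, and the approach is exo. That geometry, like the minima on both sides of it, was found at B3LYP-D3(BJ)/def2-SVP in the gas phase; every other level you will meet here is a single point on those structures.

Now the questions. How high is the barrier at the level of the geometries? What do the two other levels make of it? Before any energy, fix the convention: unless something else is named, an energy here is an electronic energy at B3LYP-D3(BJ)/def2-SVP in the gas phase, and a barrier is counted from the separated molecules.

For the geometry's own level you get a barrier in electronic energy above the separated molecules at B3LYP-D3(BJ)/def2-SVP in the gas phase that comes to 26.8 kcal/mol. The reaction itself comes with a -24.6 kcal/mol reaction energy in electronic energy between the separate, relaxed molecules of the two sides at B3LYP-D3(BJ)/def2-SVP in the gas phase.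

Take the next level. Here the calculation finds a barrier in electronic energy above the separated molecules at PBE0-D3(BJ)/def2-TZVP//B3LYP-D3(BJ)/def2-SVP in the gas phase that comes to 26.2 kcal/mol. How does that stand against the starting value? In electronic energy in the gas phase, the change from B3LYP-D3(BJ)/def2-SVP to PBE0-D3(BJ)/def2-TZVP//B3LYP-D3(BJ)/def2-SVP moves the barrier, counted from the separated molecules, by 0.6 kcal/mol, which counts as about the same. Its companion is a -28.0 kcal/mol reaction energy in electronic energy between the separate, relaxed molecules of the two sides at PBE0-D3(BJ)/def2-TZVP//B3LYP-D3(BJ)/def2-SVP in the gas phase.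

And the third level? It yields a barrier in electronic energy above the separated molecules at ωB97X-D/6-311+G(d,p)//B3LYP-D3(BJ)/def2-SVP in the gas phase that comes to 31.0 kcal/mol, beside a -24.7 kcal/mol reaction energy in electronic energy between the separate, relaxed molecules of the two sides at ωB97X-D/6-311+G(d,p)//B3LYP-D3(BJ)/def2-SVP in the gas phase. As for the shift, in electronic energy in the gas phase, the change from B3LYP-D3(BJ)/def2-SVP to ωB97X-D/6-311+G(d,p)//B3LYP-D3(BJ)/def2-SVP raises the barrier, counted from the separated molecules, by 4.3 kcal/mol.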